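Before any number appears, look at the drawing and find what sits on the reacting atoms. Here is the ethyl member as a labelled reaction: `CC[c:8]1o[cH:1][cH:2][cH:6]1.c1coc(C[CH:3]=[O:7])c1>>CC[C@@:8]12O[C@@H:1]([CH:2]=[CH:6]1)[O:7][C@H:3]2Cc1ccco1`. The furan `CC[c:8]1o[cH:1][cH:2][cH:6]1` carries its ethyl group on C8, a ring carbon next to the ring oxygen. The other ring carbon next to that oxygen is C1, and it bears a hydrogen. The aldehyde `c1coc(C[CH:3]=[O:7])c1` has its carbonyl group in C3 and O7, and C3 bears a methylene group with a second furan ring on it.

What has to happen to these two molecules? Two new bonds are needed: C8-C3 forms, and C1-O7 forms. C3-O7 drops to a single bond. Inside the furan, C8-C6 drops to a single bond, C2-C1 drops to a single bond, and C6-C2 rises to a double bond. C8 and C1 become the two bridgeheads of the bicyclic product `CC[C@@:8]12[CH:6]=[CH:2][C@@H:1]([O:7][C@H:3]1Cc1ccco1)O2`. Three bridges join them: the old ring oxygen, the pair C6 and C2, and the pair C3 and O7. In all six members the reacting atoms form a ring of six atoms at the transition state.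

What changes from member to member? Only the group on C8, while the aldehyde stays the same throughout. The methoxy member starts from `COc1ccco1`, the acetamido member from `CC(=O)Nc1ccco1` and the chloro member from `Clc1ccco1`. The bromo member starts from `Brc1ccco1`, and the methylthio member from `CSc1ccco1`.

Sort these by the atom bound to C8. The ethyl member has a carbon there. The methoxy, acetamido and methylthio members have an oxygen, a nitrogen and a sulfur, each with a methyl or acetyl group on it. The chloro and bromo members have a single halogen atom. Keep your eye on the place: every one of these groups stands directly on a reacting atom, at the carbon that gains the new bond to C3. The ring oxygen lies between that carbon and C1.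

What would you expect from the drawings alone? The forecaster reasoned that the carbonyl group would be the electron-poor partner. It thought that a group feeding a lone pair into the ring would help the furan give up electron density. The forecaster expected that the methoxy group would give the lowest barrier as the strongest such donor. The methylthio group should come next with a softer donation. The forecaster reasoned that the acetamido nitrogen would share its lone pair with the acetyl carbonyl, and it expected that group to come after the methylthio group. The ethyl group should give only weak donation and would land in the middle. The forecaster thought that both halogens would withdraw inductively and donate only weakly, and it expected the highest barriers for them. The forecaster judged that the bromo member should lie slightly below the chloro member, with bromine less electronegative and more polarizable.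

Now to the calculation. Before any energy appears, here are its terms: the level is ωB97M-V/def2-TZVP//B3LYP-D3(BJ)/def2-SVP in the gas phase, the energies are given in electronic energy and a barrier is counted from the separated molecules, unless something else is named.

How do the six barriers stand? The blind forecast that the barriers would rise in the order the methoxy member, the methylthio member, the acetamido member, the ethyl member, the bromo member and the chloro member does not hold: in rising order of the barrier in electronic energy above the separated molecules at ωB97M-V/def2-TZVP//B3LYP-D3(BJ)/def2-SVP in the gas phase: the acetamido member, 18.3 kcal/mol; the ethyl member, 20.8 kcal/mol, and the bromo member, 21.2 kcal/mol, and the chloro member, 21.4 kcal/mol, and the methylthio member, 21.6 kcal/mol, about the same; the methoxy member, 22.7 kcal/mol. The calculation spreads the series over a range of 4.4 kcal/mol between the lowest and the highest value of the barrier in electronic energy above the separated molecules at ωB97M-V/def2-TZVP//B3LYP-D3(BJ)/def2-SVP in the gas phase in the series.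

Take one other quantity at a time, and begin with the energy of the whole reaction. In the calculation, in rising order of the reaction energy in electronic energy between the separate, relaxed molecules of the two sides at ωB97M-V/def2-TZVP//B3LYP-D3(BJ)/def2-SVP in the gas phase: the methoxy member, -3.5 kcal/mol, and the acetamido member, -3.4 kcal/mol, and the bromo member, -2.9 kcal/mol, and the chloro member, -2.9 kcal/mol, about the same; the ethyl member, -1.8 kcal/mol, and the methylthio member, -1.1 kcal/mol, about the same.

By bond order is meant the Wiberg bond order in the IAO basis, by charge the IAO charge, at B3LYP-D3(BJ)/def2-SVP.

Where does the charge on the substituted carbon stand in each member? In rising order of the charge on C8 at the transition state: the methylthio member, 0.04 e; the bromo member, 0.08 e; the chloro member, 0.13 e; the ethyl member, 0.17 e; the acetamido member, 0.24 e; the methoxy member, 0.34 e.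

Does the charge on C8 go along with the barrier here?

Among the six members, in five of the nine pairs that differ in both, the lower barrier in electronic energy above the separated molecules at ωB97M-V/def2-TZVP//B3LYP-D3(BJ)/def2-SVP in the gas phase goes with the less positive charge on C8 at the transition state, in the other four with the more positive: the two do not go one way together.

Turn now to the two new bonds. In the optimised structures you find C8-C3 at 1.89 Å and C1-O7 at 1.98 Å at the transition state of the ethyl member, and beside it C8-C3 at 1.92 Å and C1-O7 at 1.99 Å at the transition state of the methoxy member. Then come C8-C3 at 1.86 Å and C1-O7 at 2.03 Å at the transition state of the acetamido member and C8-C3 at 1.90 Å and C1-O7 at 1.98 Å at the transition state of the chloro member. The remaining two are C8-C3 at 1.91 Å and C1-O7 at 1.97 Å at the transition state of the bromo member and C8-C3 at 1.91 Å and C1-O7 at 1.95 Å at the transition state of the methylthio member.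

Which of the two bonds has come further? C8-C3 is further along than C1-O7 at the transition state of the ethyl member, and at the transition state of the methoxy member, C8-C3 is further along than C1-O7. At the transition state of the acetamido member, C1-O7 is less advanced than C8-C3.

Stay with the saddle point and look at the carbonyl atoms of two members. You find a charge of 0.14 e on C3 at the transition state of the acetamido member and a charge of -0.49 e on O7. Beside them stand a charge of 0.11 e on C3 at the transition state of the methoxy member and a charge of -0.48 e on O7.

And where on the path does the saddle point sit? The transition state is central in all six members.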